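`CO[C:9](=O)[CH-:4][N+:7](C)(C)[CH2:3]/[CH:8]=[CH:1]/C`

How high is the barrier of this step, and what does "the barrier" mean when several numbers can claim that name?

Let us begin with the drawing. C4 carries the negative charge and is bonded to the ester carbon C9 and to the positive nitrogen N7. Besides C4, N7 holds two methyl groups and the chain that begins at C3. Along that chain C3 is a methylene, C8 and C1 share a double bond, and C1 bears a methyl group. The whole step as drawn is `CO[C:9](=O)[CH-:4][N+:7](C)(C)[CH2:3]/[CH:8]=[CH:1]/C>>CO[C:9](=O)[C@@H:4]([C@H:1](C)[CH:8]=[CH2:3])[N:7](C)C`. The step drawn here, read from left to right, is a [2,3]-sigmatropic rearrangement of an allylic sulfonium or ammonium ylide. Reading from left to right, C1-C4 forms and C3-N7 breaks, while C8-C3 rises to a double bond and C1-C8 drops to a single bond.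

From these structures one would expect the ester-stabilised carbanion at C4 to be a good and still reactive nucleophile. The forecaster reasoned that the ammonium nitrogen should leave well because it simply becomes a neutral amine. The forecaster reasoned that the cyclic arrangement should let bond making and bond breaking run together. The methyl group on C1 should add mild resistance at the carbon under attack, and the ester conjugation partly given up at C4 should cost a little. For the overall energy change, the forecaster reasoned that separated charges should be very costly in the reactant. It argued that neutralising them should outweigh the trade of a carbon-nitrogen bond for a new carbon-carbon bond and of an internal alkene for a terminal one. The step should therefore run strongly downhill.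

Now we need a number, and with it a convention. Unless something else is named, an energy here is an electronic energy at ωB97M-V/def2-TZVP on geometries from B3LYP-D3(BJ)/def2-SVP in the gas phase and a barrier is counted from the minimum at the reactant end of the path. For this step the calculation finds a 12.4 kcal/mol barrier in electronic energy above the minimum at the reactant end of the path at ωB97M-V/def2-TZVP//B3LYP-D3(BJ)/def2-SVP in the gas phase. The blind forecast of 13.0 kcal/mol for the barrier in electronic energy above the minimum at the reactant end of the path at ωB97M-V/def2-TZVP//B3LYP-D3(BJ)/def2-SVP in the gas phase was 0.6 kcal/mol too high, which counts as a hit.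

Now we go through the kinds of energy one at a time. Zero-point energy brings an 11.1 kcal/mol barrier in electronic energy with zero-point energy above the minimum at the reactant end of the path at ωB97M-V/def2-TZVP//B3LYP-D3(BJ)/def2-SVP in the gas phase. The enthalpy of activation is the heat content of the saddle point minus that of the reactant minimum, with thermal motion and the pressure-volume term counted alongside the electronic energy. Enthalpy gives the step a 10.9 kcal/mol barrier in enthalpy above the minimum at the reactant end of the path at ωB97M-V/def2-TZVP//B3LYP-D3(BJ)/def2-SVP in the gas phase. The harmonic treatment of free energy yields an 11.8 kcal/mol barrier in free energy (harmonic, 1 atm) above the minimum at the reactant end of the path at ωB97M-V/def2-TZVP//B3LYP-D3(BJ)/def2-SVP in the gas phase. Handling the low modes after Grimme brings an 11.5 kcal/mol barrier in free energy (low modes after Grimme, 1 atm) above the minimum at the reactant end of the path at ωB97M-V/def2-TZVP//B3LYP-D3(BJ)/def2-SVP in the gas phase. Under the other standard state the harmonic figure is an 11.8 kcal/mol barrier in free energy (harmonic, 1 M) above the minimum at the reactant end of the path at ωB97M-V/def2-TZVP//B3LYP-D3(BJ)/def2-SVP in the gas phase. The Grimme treatment at that standard state has an 11.5 kcal/mol barrier in free energy (low modes after Grimme, 1 M) above the minimum at the reactant end of the path at ωB97M-V/def2-TZVP//B3LYP-D3(BJ)/def2-SVP in the gas phase.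

That leaves the place where the step leads. The step shows a reaction energy of -34.6 kcal/mol in electronic energy between the minima at the two ends of the path at ωB97M-V/def2-TZVP//B3LYP-D3(BJ)/def2-SVP in the gas phase. It also shows a reaction energy of -34.6 kcal/mol in electronic energy between the minima at the two ends of the path at B3LYP-D3(BJ)/def2-SVP in the gas phase. The blind forecast of -38.0 kcal/mol for the reaction energy in electronic energy between the minima at the two ends of the path at ωB97M-V/def2-TZVP//B3LYP-D3(BJ)/def2-SVP in the gas phase was 3.4 kcal/mol too low.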